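`Fc1cccc([C:8]#[N+:9][O-:2])c1.FC(F)(F)[C:7]#[CH:5]>>Fc1cccc(-[c:8]2[n:9][o:2][c:7](C(F)(F)F)[cH:5]2)c1`

`Fc1cccc([C:8]#[N+:9][O-:2])c1.CCO[C:7]#[CH:5]>>CCO[c:7]1[o:2][n:9][c:8](-c2cccc(F)c2)[cH:5]1`

The two reactions shown share their class: either one, taken from left to right as drawn, is a 1,3-dipolar cycloaddition of a nitrile oxide to an alkyne.

Same in both: the nitrile oxide on the left-hand side, with the fluorophenyl ring on C8, a triple bond C8-N9, and N9 joined to O2 by a single bond. It carries a formal plus on N9 and a formal minus on O2. Its partner in the trifluoromethyl member and in the ethoxy member alike is a terminal alkyne with a triple bond C5-C7 and one hydrogen on C5.

The right-hand side is one molecule in each member, with a five-membered ring running C8, N9, O2, C7, C5 and back to C8. Two bonds form, the same two in both members: C8-C5 and O2-C7. Neither member has a bond that breaks as drawn. C8-N9 and C5-C7 are triple bonds on the left-hand side and ring bonds on the right-hand side, and the formal charges on N9 and O2 are gone.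

The one change from member to member is the group on C7. In the trifluoromethyl member, it is joined to C7 through its carbon; in the ethoxy member, through its oxygen, with the ethyl part further off. On both sides the group sits directly on an atom whose bonds change: on the left-hand side on the alkyne carbon that has no hydrogen, on the right-hand side on the ring carbon bonded to O2 and C5.

The same structures, optimised at B3LYP-D3(BJ)/def2-SVP, are used for both kinds of energy, and the harmonic frequencies come from that level; what is compared throughout is the reaction energy at B3LYP-D3(BJ)/def2-SVP in the gas phase; lower means more negative or less positive, and a lower member is named only where the two differ by more than 1.0 kcal/mol; one definition serves both members: right-hand side less left-hand side, taken between the separate, relaxed molecules of the two sides; each free energy is that of ideal gases at 1 atm and 298.15 K; two molecules end as one in both reactions: translation and rotation are given up for vibration, a loss of entropy that the free energy counts and the electronic energy does not.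

The trifluoromethyl member has a reaction energy of -83.5 kcal/mol in electronic energy, the ethoxy member one of -90.6 kcal/mol; the two differ by 7.1 kcal/mol, with the ethoxy member the lower.

The trifluoromethyl member's reaction energy in free energy amounts to -66.3 kcal/mol, the ethoxy member's to -72.4 kcal/mol; the difference comes to 6.1 kcal/mol, and the lower value belongs to the ethoxy member.

The difference, the ethoxy member's reaction energy less the trifluoromethyl member's, is what a formal exchange would cost or give: the ethoxy member's reaction forwards together with the trifluoromethyl member's backwards.

From electronic energy to free energy, +17.2 kcal/mol is the shift of the trifluoromethyl member's reaction energy and +18.2 kcal/mol that of the ethoxy member's; with its sign, the difference is -7.1 kcal/mol before and -6.1 kcal/mol after the change, 1.0 kcal/mol apart.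

In this class, where 245 pairs of 172 reactions are counted, the median shift of a reaction energy is 17.8 kcal/mol in size, the median change of a difference 0.7 kcal/mol; eight in ten differences change by 1.3 kcal/mol or less; of 156 pairs with a lower member in electronic energy, that member is still the lower in free energy in 143, the other one in none, and the call is too close in 13; the pairs counted for the class include this pair.

In the case of one more pair from this class, take the difference in free energy to be its value in electronic energy: within 1.3 kcal/mol of that value eight times out of ten; in 143 of the 156 ranked pairs the lower member stays the same; single reaction energies are shifted at least twice as much, 17.8 kcal/mol against 0.7 kcal/mol in the median; whether the harmonic treatment is right in itself, these counts do not say.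

This pair: a change of 1.0 kcal/mol in the difference, within the 1.3 kcal/mol that covers eight pairs in ten; in electronic energy as in free energy, the lower reaction energy belongs to the ethoxy member.

How often such an estimate holds was counted on some computed cases of the class; for further cases it may hold less often.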